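Start with what sits where in this drawing: `C/[N+:8]([CH2-:2])=[CH:4]\c1ccc(F)cc1.[CH:5]#[CH:3]>>C[N:8]1[CH2:2][CH:3]=[CH:5][C@H:4]1c1ccc(F)cc1`. On the left, N8 carries a methyl group and the formal plus charge, and it stands between two carbons. C2 is a bare methylene end with the formal minus charge. C4 is double-bonded to N8 and carries one hydrogen and a fluorophenyl ring. Partner A is `[CH2-:2]/[N+:8](C)=[CH:4]/c1ccc(F)cc1`, which bears C2, C4 and N8, and partner B is `[CH:5]#[CH:3]`, which bears C3 and C5. Partner B is as plain as a reagent gets: C3 and C5 are joined by a triple bond, and each carries one hydrogen and nothing else.

The step drawn here, read from left to right, is a 1,3-dipolar cycloaddition of an azomethine ylide to an alkyne.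

Now the bookkeeping. Two bonds form, C4-C5 and C2-C3, and the product `C[N:8]1[CH2:2][CH:3]=[CH:5][C@H:4]1c1ccc(F)cc1` is a five-membered ring holding N8, C2, C3, C5 and C4. C4-N8 drops to a single bond, and C5-C3 drops to a double bond. The fluorophenyl ring and the methyl group ride along on C4 and N8. One end of partner A is bare and the other bears a ring, while the two ends of partner B are alike. Does that difference show in the two new bonds at the transition state? How far along is the step at that point? Which partner gives electrons, and what does it cost to bend each one into shape?

The path runs in one stage. The calculation finds a single imaginary frequency of 306i cm-1 at the saddle point. There the reacting atoms form a ring of five atoms, with lengths of 2.49 Å for C4-C5 and 2.48 Å for C2-C3 at the transition state. For comparison, the finished ring has C4-C5 measuring 1.51 Å at the product end of the path and C2-C3 measuring 1.50 Å.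

To judge progress we need bond orders. By bond order is meant the Wiberg bond order in the IAO basis, by charge the IAO charge, at B3LYP-D3(BJ)/def2-SVP. On the two new bonds, the bond order of C4-C5 at the transition state, 0.19, and that of C2-C3, 0.21, are about the same. C2-C3 and C4-C5 are about equally far along at the transition state, and the pair shows a synchronicity of 0.95 at the transition state. The bonds already in place show a bond order of 1.29 for C4-N8 at the transition state, a bond order of 1.35 for C2-N8 and a bond order of 2.72 for C5-C3. On average the two forming bonds stand at 18% of their change in bond order, and this is an early transition state.

On the flow of electrons, partner A has given up 0.11 e of charge at the transition state, and partner B has taken up 0.11 e of charge at the transition state.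

Next comes the price of getting the partners into shape, and for that we need the energy convention. The level here is PBE0-D3(BJ)/def2-SVP//B3LYP-D3(BJ)/def2-SVP in the gas phase and the kind of energy electronic energy with zero-point energy, save where another is named; a barrier is measured from the separated molecules. In the computed structure, the electronic distortion energy of partner A at B3LYP-D3(BJ)/def2-SVP in the gas phase, 4.5 kcal/mol, and that of partner B, 4.5 kcal/mol, are about the same. Set against that cost is an electronic interaction energy of -11.7 kcal/mol between the two distorted partners at the transition state at B3LYP-D3(BJ)/def2-SVP in the gas phase.

How high is the climb? The calculation arrives at a barrier of -2.6 kcal/mol in electronic energy with zero-point energy above the separated molecules at PBE0-D3(BJ)/def2-SVP//B3LYP-D3(BJ)/def2-SVP in the gas phase. Beside it stands a barrier of 1.9 kcal/mol in electronic energy with zero-point energy above the complex of the two partners at PBE0-D3(BJ)/def2-SVP//B3LYP-D3(BJ)/def2-SVP in the gas phase. One caution: in a basis of this size each partner borrows the other's basis functions once the two are close, which lowers the complex and the transition state by a few kcal/mol against the separated molecules (basis-set superposition). Counted from the separated molecules this barrier is negative: the two first bind to a complex 4.5 kcal/mol below them, and the saddle point still lies below where they started.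

Where does the step end? The finished ring sits at a reaction energy in electronic energy with zero-point energy between the separate, relaxed molecules of the two sides at PBE0-D3(BJ)/def2-SVP//B3LYP-D3(BJ)/def2-SVP in the gas phase that comes to -91.0 kcal/mol. For steps of this kind the more reliable ωB97M-V/def2-TZVP puts the reaction energy about 6 kcal/mol higher than PBE0-D3(BJ)/def2-SVP does, which would make it about -85 kcal/mol with zero-point energy for this step.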